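`CO[C-:7]([CH:1]=[CH2:9])[N+:2](C)=[CH2:4]>>CO[C:7]1=[CH:1][CH2:9][CH2:4][N:2]1C`

`C[N+:2]([C-:7](c1ccccc1F)[CH:1]=[CH2:9])=[CH2:4]>>C[N:2]1[C:7](c2ccccc2F)=[CH:1][CH2:9][CH2:4]1`

Taken from left to right as drawn, each of the two reactions is a 1,5-electrocyclisation of a C-vinyl azomethine ylide.

The methoxy member and the 2-fluorophenyl member share one chain of reacting atoms, C9, C1, C7, N2 and C4, and the drawn change in these atoms is the same for both. On the left-hand side, each member is an open-chain molecule: a vinyl group, made up of C1 and C9, stands on C7, and C4 is a methylene end doubly bonded to N2. N2 carries a positive formal charge and C7 a negative one. On the right-hand side, each member is a neutral five-membered ring with one nitrogen atom. The new bond on that side is C4-C9, which forms between the two terminal carbons of the chain. C7-C1 rises to a double bond. N2-C4 drops to a single bond, and C1-C9 drops to a single bond. The one group that is changed stands on C7 on both sides. In the methoxy member, an oxygen atom bearing a methyl group is bound there; in the 2-fluorophenyl member, a phenyl ring is bound there, with fluorine on the ring carbon next to the point of attachment. C7 is thus an end of C7-C1, and C1 and N2 separate it from C4-C9.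

Lower means further towards the negative; at 1.0 kcal/mol or less apart, two reaction energies are too close to call; the four reaction energies are computed at B3LYP-D3(BJ)/def2-SVP for the gas phase; a reaction energy is, for both members, the difference between the reactant and the product, each at its lowest located minimum, left-hand side subtracted from right-hand side; the same structures, optimised at B3LYP-D3(BJ)/def2-SVP, are used for both kinds of energy, and the harmonic frequencies come from that level; the conditions behind a free energy are an ideal gas at 1 atm for each molecule, and 298.15 K.

The reaction energies in electronic energy are -42.5 kcal/mol (the methoxy member) and -36.6 kcal/mol (the 2-fluorophenyl member); the two differ by 5.9 kcal/mol, with the methoxy member the lower.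

The methoxy member's reaction energy in free energy amounts to -39.1 kcal/mol, the 2-fluorophenyl member's to -34.1 kcal/mol: a difference of 5.0 kcal/mol, and the methoxy member lies lower.

On paper, the 2-fluorophenyl member's reaction forwards and the methoxy member's backwards add up to an exchange, whose energy is the 2-fluorophenyl member's reaction energy less the methoxy member's.

Between electronic energy and free energy the shifts in reaction energy are +3.4 kcal/mol for the methoxy member, +2.5 kcal/mol for the 2-fluorophenyl member; that takes the difference from +5.9 kcal/mol to +5.0 kcal/mol: a change of 0.9 kcal/mol.

For 154 counted pairs from 112 reactions of the class, a reaction energy shifts by 2.7 kcal/mol in the median, a difference by 0.3 kcal/mol (sizes only); eight in ten differences change by 0.8 kcal/mol at most; of 132 pairs with a lower member in electronic energy, that member is still the lower in free energy in 125, the other one in none, and the call is too close in 7; this pair is one of the pairs counted for the class.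

Given a further pair from this class, take the difference as it stands in electronic energy and use that value in free energy: eight pairs out of ten stay within 0.8 kcal/mol; the ranking is kept in 125 of 132 ranked pairs; for a single reaction energy the median shift is 2.7 kcal/mol: at least twice a difference's 0.3 kcal/mol; whether the harmonic treatment is right in itself, these counts do not say.

Held against that rule, this pair's difference changes by 0.9 kcal/mol, outside the rule's 0.8 kcal/mol; and the methoxy member keeps the lower reaction energy from electronic energy to free energy.

How often such an estimate holds was counted on some computed cases of the class; for further cases it may hold less often.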